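What does it take for an aryl radical to bond to the terminal carbon of the allyl group in the same molecule? Let us put the reaction on the board: `c1cc(-n2nc(C(=O)N(c3[n+](cc(c[c:8]3)C)[O-])C[CH:7]=[CH2:5])c(C)c2-c2ccc(cc2)Cl)c(cc1Cl)Cl>>[n+]1([O-])cc(C)c[c:8]2c1N(C(=O)c1nn(c(-c3ccc(Cl)cc3)c1C)-c1c(cc(cc1)Cl)Cl)C[CH:7][CH2:5]2`. As drawn, the step is an attack of an aryl radical on an allyl group that closes a six-membered ring.

We read the left side together. C8 is the radical centre of the ring that carries the positively charged nitrogen and its negatively charged oxygen. Next to C8 stands the ring carbon that bears the amide nitrogen, and this nitrogen carries a carbonyl group and the allyl group. C5 is the terminal methylene carbon of that allyl group, and C7 is its inner carbon. On the right, C8 is bonded to C5, and C7 carries the radical. One bond forms, C5-C8, and no bond breaks as drawn. C5-C7 becomes single.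

That gives us two lengths to ask about. How much has C5-C7 stretched at the transition state, set against the reactant? And how close are C5 and C8 there?

For the double bond of the allyl group we have C5-C7 of length 1.32 Å at the path's reactant end, and beside it C5-C7 measuring 1.34 Å at the saddle. For the forming bond we find a C5-C8 length of 2.38 Å in the transition state. The new ring carries C5-C8 measuring 1.51 Å at the end of the path and C5-C7 measuring 1.49 Å at the product end.

Now the energies: how large is the barrier, and where does the step finish? For these, numbers mean gas-phase electronic energy, counted from the minimum at the start of the path. A neural network potential named OrbMol v2 gave both energies and geometries. The computation yields a 3.0 kcal/mol barrier for this closure. For the whole step we compute a -40.8 kcal/mol reaction energy, from start to end of the path. One initial conformer underlies the barrier. The potential approximates ωB97M-V/def2-TZVPD.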